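`C=[C:1](/[CH:6]=[CH:4]\O)[C:5](C)(C)[CH3:2]`

C1 carries a methylene end and two further neighbours: C6, which is joined by a double bond to C4 with its hydroxyl group, and C5, the central carbon of a tert-butyl group. C2 is one of the three methyl carbons on C5, and H2 is one of the hydrogens on C2.

Which bonds change in this step? C2-H2 breaks and the new bond C4-H2 forms, while C5-C1 breaks as well. C5-C2 rises to a double bond, C1-C6 rises to a double bond, and C4-C6 drops to a single bond. The two products are `C=C(C)C` and `C=C=CCO`. At the saddle point the reacting atoms form a ring of six atoms.

How high is the barrier to this step? The saddle point and the minima on both sides were optimised at B3LYP-D3(BJ)/def2-SVP. What follows is electronic energy at B3LYP-D3(BJ)/def2-SVP in the gas phase wherever nothing else is named, with each barrier counted from the minimum at the reactant end of the path. The step has a barrier of 72.2 kcal/mol in electronic energy above the minimum at the reactant end of the path at B3LYP-D3(BJ)/def2-SVP in the gas phase. Its two ends are separated by a 37.6 kcal/mol reaction energy in electronic energy between the minima at the two ends of the path at B3LYP-D3(BJ)/def2-SVP in the gas phase.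

What does B3LYP/def2-SVP give on the structures from that optimisation? Single points on those geometries yield a barrier of 72.7 kcal/mol in electronic energy above the minimum at the reactant end of the path at B3LYP/def2-SVP//B3LYP-D3(BJ)/def2-SVP in the gas phase. For the two ends they yield a 34.3 kcal/mol reaction energy in electronic energy between the minima at the two ends of the path at B3LYP/def2-SVP//B3LYP-D3(BJ)/def2-SVP in the gas phase. Set against B3LYP-D3(BJ)/def2-SVP, B3LYP/def2-SVP//B3LYP-D3(BJ)/def2-SVP moves the barrier, counted from the minimum at the reactant end of the path, by 0.5 kcal/mol, which counts as about the same, both in electronic energy in the gas phase.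

And ωB97M-V/def2-TZVP, on those same structures? Single points on the same geometries yield a barrier of 79.1 kcal/mol in electronic energy above the minimum at the reactant end of the path at ωB97M-V/def2-TZVP//B3LYP-D3(BJ)/def2-SVP in the gas phase. Between the two ends they yield a 37.5 kcal/mol reaction energy in electronic energy between the minima at the two ends of the path at ωB97M-V/def2-TZVP//B3LYP-D3(BJ)/def2-SVP in the gas phase. Set against B3LYP-D3(BJ)/def2-SVP, ωB97M-V/def2-TZVP//B3LYP-D3(BJ)/def2-SVP raises the barrier, counted from the minimum at the reactant end of the path, by 6.9 kcal/mol, both in electronic energy in the gas phase.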